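For the step `[CH:5]#[N+:4][CH2-:7].C/[CH:8]=[CH:3]/C1OCCO1>>C[C@@H:8]1[CH:5]=[N:4][CH2:7][C@H:3]1C1OCCO1`, what barrier does each level of theory give on one set of optimised structures, and how far does each stand from the level of those structures?

Two bonds have to be made, C5-C8 and C7-C3, and no bond is drawn as broken outright. C5, the carbon that bears one hydrogen, joins C8, which carries the methyl group. C7, the methylene end, joins C3, which carries the ring with two oxygens. C8-C3 drops to a single bond, and C5-N4 drops from a triple to a double bond. The drawn product then holds a five-membered ring of C8, C5, N4, C7 and C3.

The step drawn here, read from left to right, is a 1,3-dipolar cycloaddition of a nitrile ylide to an alkene.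

The saddle point and the minima on both sides were optimised at B3LYP-D3(BJ)/def2-SVP, and every other level named here is a single point on those geometries. How high is the barrier at the level of the geometries? What reaction energy goes with it? And what does each single point give for these two quantities?

The setting, unless another is named: electronic energy, B3LYP-D3(BJ)/def2-SVP, the gas phase, with a barrier measured from the separated molecules.

The calculation assigns the step a barrier of 4.1 kcal/mol at B3LYP-D3(BJ)/def2-SVP in the gas phase, in electronic energy, above the separated molecules. Its energy balance is a reaction energy of -71.9 kcal/mol at B3LYP-D3(BJ)/def2-SVP in the gas phase, in electronic energy, between the separate, relaxed molecules of the two sides.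

Next in line is a change of basis set alone. On those geometries the step has a barrier of 5.8 kcal/mol at B3LYP-D3(BJ)/def2-TZVP//B3LYP-D3(BJ)/def2-SVP in the gas phase, in electronic energy, above the separated molecules. For the step as a whole there is a reaction energy of -66.9 kcal/mol at B3LYP-D3(BJ)/def2-TZVP//B3LYP-D3(BJ)/def2-SVP in the gas phase, in electronic energy, between the separate, relaxed molecules of the two sides. With B3LYP-D3(BJ)/def2-SVP as the reference, B3LYP-D3(BJ)/def2-TZVP//B3LYP-D3(BJ)/def2-SVP gives a barrier, counted from the separated molecules, that is 1.7 kcal/mol higher, in electronic energy in the gas phase.

What of the level that shares its basis set with the level of the geometries? Here the step has a barrier of 10.2 kcal/mol at B3LYP/def2-SVP//B3LYP-D3(BJ)/def2-SVP in the gas phase, in electronic energy, above the separated molecules. Its energy balance comes to a reaction energy of -65.9 kcal/mol at B3LYP/def2-SVP//B3LYP-D3(BJ)/def2-SVP in the gas phase, in electronic energy, between the separate, relaxed molecules of the two sides. With B3LYP-D3(BJ)/def2-SVP as the reference, B3LYP/def2-SVP//B3LYP-D3(BJ)/def2-SVP gives a barrier, counted from the separated molecules, that is 6.1 kcal/mol higher, in electronic energy in the gas phase.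

The same functional appears once more with another basis set. On the same geometries the step has a barrier of 9.1 kcal/mol at B3LYP/6-31G(d)//B3LYP-D3(BJ)/def2-SVP in the gas phase, in electronic energy, above the separated molecules. The two sides of the step stand apart by a reaction energy of -68.8 kcal/mol at B3LYP/6-31G(d)//B3LYP-D3(BJ)/def2-SVP in the gas phase, in electronic energy, between the separate, relaxed molecules of the two sides. With B3LYP-D3(BJ)/def2-SVP as the reference, B3LYP/6-31G(d)//B3LYP-D3(BJ)/def2-SVP gives a barrier, counted from the separated molecules, that is 5.0 kcal/mol higher, in electronic energy in the gas phase.

There remains a different functional on the basis set of the first single point. The step receives a barrier of 7.3 kcal/mol at M06-2X/def2-TZVP//B3LYP-D3(BJ)/def2-SVP in the gas phase, in electronic energy, above the separated molecules. Its energy balance is a reaction energy of -74.2 kcal/mol at M06-2X/def2-TZVP//B3LYP-D3(BJ)/def2-SVP in the gas phase, in electronic energy, between the separate, relaxed molecules of the two sides. With B3LYP-D3(BJ)/def2-SVP as the reference, M06-2X/def2-TZVP//B3LYP-D3(BJ)/def2-SVP gives a barrier, counted from the separated molecules, that is 3.2 kcal/mol higher, in electronic energy in the gas phase.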